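In the ketene `O=[C:8]=[C:3](Cl)Cl`, C3 carries two chlorine atoms and is double-bonded to C8, which is in turn double-bonded to the oxygen atom. In the alkyne `CC(C)(c1ccoc1)[C:9]#[CH:4]`, the triple bond C4-C9 joins C4, a terminal carbon with one hydrogen atom, to C9, which bears a carbon atom carrying two methyl groups and a furan ring; that ring is attached at the ring carbon next but one to the ring oxygen. The product drawn for these two molecules is `CC(C)(c1ccoc1)[C:9]1=[CH:4][C:8](=O)[C:3]1(Cl)Cl`. The step drawn here, read from left to right, is a [2+2] cycloaddition of a ketene with an alkyne to a cyclobutenone. Both molecules are unsymmetrical at their reacting atoms, and the drawing pairs them in one orientation. Two bonds form: C3-C9 joins the chlorine-bearing carbon of the ketene to the substituted alkyne carbon, and C8-C4 joins the oxygen-bearing carbon of the ketene to the terminal alkyne carbon. C3-C8 drops to a single bond, and C4-C9, a triple bond in the alkyne, is a double bond in the product. The new four-membered ring consists of C3, C8, C4 and C9, in that sequence. In this ring, C8 is a ketone carbon, C3 is a saturated carbon, and C4 and C9 are alkene carbons. The two chlorine atoms stand on the ring atom bonded to C9, which carries the methyl-bearing carbon, and the ketone carbon is bonded to C4, which carries the hydrogen atom. The zero of every barrier is the separated molecules; nothing was optimised in a solvent model: the gas-phase geometries are kept, and the energy in such a model is computed on them as they are; the barriers told here are electronic energies, all at B3LYP-D3(BJ)/def2-SVP. In the gas phase this step's barrier is 6.3 kcal/mol; in a conductor-like polarizable continuum model of toluene it is 4.8 kcal/mol: the change of medium shifts the barrier by -1.5 kcal/mol. In the class as counted, 102 steps, the median shift of the barrier is -0.9 kcal/mol; eight of ten lie between -1.5 kcal/mol and -0.2 kcal/mol; this step belongs to those counted and lies at the lower edge of that span. For a further step that belongs to this class, take 0.9 kcal/mol off its barrier in the gas phase to estimate the one in the conductor-like model of toluene, in most cases within 0.7 kcal/mol, the span's greatest distance from the median; the margin takes up the spread of the shift: how near a continuum model comes to a real solvent is another matter; more than half of the median shift is margin here (0.7 kcal/mol of 0.9 kcal/mol): the direction carries to a further step, the size much less so. Worked through for this step, 6.3 kcal/mol less 0.9 kcal/mol equals 5.4 kcal/mol; computed in the conductor-like model of toluene, the barrier is 4.8 kcal/mol, and that leaves 0.6 kcal/mol, inside the margin; had nothing been taken off, 1.5 kcal/mol would lie between the two.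

How often such an estimate holds was counted on some computed cases of the class; for further cases it may hold less often.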